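`Br[C:3]([CH:5]=[CH2:9])=[CH2:1].Fc1ccc(C[CH:4]=[O:8])cc1`

In each of these four reactions a diene with a group on C3 meets the same aldehyde, and the reaction of the bromo member, as drawn, is `Br[C:3]([CH:5]=[CH2:9])=[CH2:1].Fc1ccc(C[CH:4]=[O:8])cc1>>Fc1ccc(C[C@H:4]2[CH2:9][CH:5]=[C:3](Br)[CH2:1][O:8]2)cc1`. C3 is an inner carbon of the diene: it is bonded to the terminal methylene C1 and to C5, and C5 carries the second terminal methylene, C9. On the aldehyde, C4 is the carbonyl carbon and O8 its oxygen, and C4 bears a methylene joined to a benzene ring with a fluorine in the para position. The varied group stands on neither of the diene's terminal carbons: it sits one bond away from C1 and two bonds away from C9.

What do all four members share? Two bonds form, C9-C4 and C1-O8, and they close a six-membered ring of O8, C1, C3, C5, C9 and C4 in the drawn product. C5-C3 rises to a double bond. C9-C5 drops to a single bond, C3-C1 drops to a single bond, and C4-O8 drops to a single bond.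

What differs from member to member? The group on C3, and nothing else. The bromo member starts from `[CH2:9]=[CH:5][C:3](=[CH2:1])Br`, the trifluoromethyl member from `[CH2:9]=[CH:5][C:3](=[CH2:1])C(F)(F)F`, the fluoro member from `[CH2:9]=[CH:5][C:3](=[CH2:1])F` and the methyl member from `[CH2:9]=[CH:5][C:3](=[CH2:1])C`, each with the aldehyde `O=CCc1ccc(F)cc1`. By the atom attached to C3 they fall into two pairs. In the bromo and fluoro members a halogen atom sits directly on C3. In the trifluoromethyl and methyl members a carbon sits there, bearing three fluorines in the one case and three hydrogens in the other.

How might a group on C3 act on the barrier? The forecaster reasoned that the aldehyde would be the electron-poor partner and that the diene would supply the electrons. It reasoned that the barrier would hang on how well the diene could bear positive charge on the carbons not yet bonded. That charge was mistakenly expected to gather at C3 and C1, so that a group on C3 would act on it almost directly, but bonding C9 to C4 would leave it on C5 and C1, the ends of the allyl unit, and not on the middle carbon C3. The methyl group was expected to stabilise the supposed charge at C3 and to raise the diene's donor orbital, and it should give the lowest barrier. The forecaster thought that the fluoro group would pull electrons inductively yet donate strongly through its lone pairs, and that it would come close behind methyl. The bromo group should be a weaker pi donor, and it should sit above fluoro. The forecaster argued that the trifluoromethyl group would offer no lone pair and would destabilise the supposed charge at C3, and that it would give the highest barrier of the four.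

How high are the barriers, then? For all that comes now, energies are given in electronic energy at ωB97M-V/def2-TZVP//B3LYP-D3(BJ)/def2-SVP in the gas phase and a barrier is counted from the separated molecules, unless something else is named. As to the sequence of the four members, the blind forecast that the barriers would rise in the order the methyl member, the fluoro member, the bromo member and the trifluoromethyl member does not hold: in rising order of the barrier in electronic energy above the separated molecules at ωB97M-V/def2-TZVP//B3LYP-D3(BJ)/def2-SVP in the gas phase: the trifluoromethyl member, 21.7 kcal/mol; the methyl member, 24.8 kcal/mol, and the bromo member, 25.0 kcal/mol, about the same; the fluoro member, 27.6 kcal/mol. Across the four dienes the calculation spans a range of 5.9 kcal/mol between the lowest and the highest value of the barrier in electronic energy above the separated molecules at ωB97M-V/def2-TZVP//B3LYP-D3(BJ)/def2-SVP in the gas phase in the series.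

What do the transition states look like? At the transition state the reacting atoms form a ring of six atoms in each member. The transition state is central in all four members. The optimised geometries have C9-C4 at 2.04 Å and C1-O8 at 2.03 Å at the transition state of the bromo member and C9-C4 at 2.07 Å and C1-O8 at 1.96 Å at the transition state of the trifluoromethyl member. The other two dienes give C9-C4 at 2.01 Å and C1-O8 at 2.06 Å at the transition state of the fluoro member and C9-C4 at 2.01 Å and C1-O8 at 2.08 Å at the transition state of the methyl member.

How far has each new bond come by bond order? Here by bond order is meant the Wiberg bond order in the IAO basis, at B3LYP-D3(BJ)/def2-SVP. Bond by bond, C9-C4 has made 48% of its change in bond order at the transition state of the bromo member, and C1-O8 has made 37% of its change in bond order. Beside that stands the next pair: C9-C4 has made 45% of its change in bond order at the transition state of the trifluoromethyl member, and C1-O8 has made 41% of its change in bond order. Then, C9-C4 has made 50% of its change in bond order at the transition state of the fluoro member, and C1-O8 has made 35% of its change in bond order. The last diene on the list gives this: C9-C4 has made 49% of its change in bond order at the transition state of the methyl member, and C1-O8 has made 34% of its change in bond order. C9-C4 is further along than C1-O8 at the transition state of the methyl member.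

Do the two bonds share the change evenly? In rising order of the synchronicity at the transition state: the methyl member, 0.82, and the fluoro member, 0.83, and the bromo member, 0.87, about the same; the trifluoromethyl member, 0.96.

Now the reaction energies. In rising order of the reaction energy in electronic energy between the separate, relaxed molecules of the two sides at ωB97M-V/def2-TZVP//B3LYP-D3(BJ)/def2-SVP in the gas phase: the trifluoromethyl member, -31.0 kcal/mol; the bromo member, -29.6 kcal/mol, and the methyl member, -29.1 kcal/mol, about the same; the fluoro member, -27.1 kcal/mol. Does the reaction energy go along with the barrier here? Among the four members, in every pair that differs in both, the lower barrier in electronic energy above the separated molecules at ωB97M-V/def2-TZVP//B3LYP-D3(BJ)/def2-SVP in the gas phase goes with the lower reaction energy between the separate, relaxed molecules of the two sides.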